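The forecaster thought at once of a five-membered ring that would have to let go of its sulfur. The step as drawn is `C[C:8]1=[CH:4][C@H:5](C)[S:6](=O)(=O)[CH2:9]1>>C[C:8](/[CH:4]=[CH:5]\C)=[CH2:9].O=[S:6]=O`. As drawn, from left to right, this step is a cheletropic loss of sulfur dioxide from a 3-sulfolene to a diene.

Read from the left, the ring holds five atoms: C8, C4, C5, S6 and C9. S6 carries two oxygens and is bonded to both C5 and C9. C8 and C4 share the one carbon-carbon double bond of the ring. A methyl group stands on C8, and a second methyl group stands on C5, which also keeps one hydrogen. C9 is a plain methylene end. On the right-hand side the sulfur has left with both its oxygens, so C5-S6 and C9-S6 break. C5-C4 rises to a double bond, C8-C9 rises to a double bond, and C4-C8 drops to a single bond. The new C4-C5 double bond is drawn cis.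

The forecaster reasoned that these two carbon-sulfur bonds would be inequivalent. It thought of C5 as a secondary carbon and of C9 as a primary one. The forecaster argued that radical or partial positive character at C5 would be stabilised by the methyl group there. Both bonds should stretch, and C5-S6 should stretch further than C9-S6. The forecaster assumed that this step should be open to heating at moderate temperatures, and it inferred its estimate of the barrier from that. The forecaster judged that the transition state should be central, since the diene would be largely formed while the fragments would still be in contact.

The calculation can now be taken point by point. The path runs in one stage.

The two bonds to sulfur begin with C5-S6 measuring 1.86 Å at the reactant end of the path and C9-S6 measuring 1.84 Å. The bond to the methyl-bearing carbon appears with C5-S6 measuring 2.49 Å at the transition state; the forecast of 2.45 Å for C5-S6 came out 0.04 Å too short, which counts as a hit. The methylene end has C9-S6 measuring 2.23 Å. The forecast of 2.30 Å for C9-S6 came out 0.07 Å too long, which counts as a hit. C9-S6 at the transition state, 2.23 Å, is shorter than C5-S6, 2.49 Å.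

Lengths are one measure of a breaking bond, and bond orders are another. For these, charges are IAO charges and bond orders are Wiberg bond orders in the IAO basis, at B3LYP-D3(BJ)/def2-SVP. The two bonds to sulfur show C5-S6 with a bond order of 0.25 at the transition state and C9-S6 with a bond order of 0.39. The three bonds of the carbon chain show C5-C4 with a bond order of 1.42, C8-C9 with a bond order of 1.33 and C4-C8 with a bond order of 1.45. The sulfur atom itself goes from S6 with a charge of 1.90 e at the reactant end of the path to S6 with a charge of 1.48 e at the transition state. Expressed as progress, C5-S6 stands at 65% of its change in bond order, and C9-S6 stands at 50% of its change in bond order. The two breaking bonds have made 58% of their change in bond order on average. The blind forecast that the transition state would be central holds: the transition state is central.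

The energies remain. Energies are given in electronic energy at ωB97M-V/def2-TZVP//B3LYP-D3(BJ)/def2-SVP in the gas phase, unless something else is named, and a barrier is counted from the reactant at its lowest located minimum. The balance between the two sides of the step comes to a reaction energy of 22.3 kcal/mol in electronic energy between the separate, relaxed molecules of the two sides at ωB97M-V/def2-TZVP//B3LYP-D3(BJ)/def2-SVP in the gas phase. The climb itself comes out as a 38.9 kcal/mol barrier in electronic energy above the reactant at its lowest located minimum at ωB97M-V/def2-TZVP//B3LYP-D3(BJ)/def2-SVP in the gas phase. The blind forecast of 38.0 kcal/mol for the barrier in electronic energy above the reactant at its lowest located minimum at ωB97M-V/def2-TZVP//B3LYP-D3(BJ)/def2-SVP in the gas phase came out 0.9 kcal/mol too low, which counts as a hit.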